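`C[C:4]#[N+:9][S-:7].C/[CH:6]=[N:8]/c1ccc(Cl)cc1`

A methyl group stands on C4 and another on C6, and a para-chlorophenyl group stands on N8, in the reaction `C[C:4]#[N+:9][S-:7].C/[CH:6]=[N:8]/c1ccc(Cl)cc1>>C[C:4]1=[N:9][S:7][N:8](c2ccc(Cl)cc2)[C@H:6]1C`. The step drawn here, read from left to right, is a 1,3-dipolar cycloaddition of a nitrile sulfide to an imine. This way round is one of two ways in which these two partners could add; calculation alone does not settle which way such partners take in an experiment. On the left, the nitrile sulfide is a chain of three heavy atoms, C4, N9 and S7, with a triple bond between C4 and N9; N9 carries a formal positive charge and S7 a formal negative charge. The imine beside it has a double bond between C6 and N8, and C6 carries one hydrogen beside its methyl group. The product is a neutral five-membered ring holding one sulfur, two nitrogen and two carbon atoms. Two bonds form, C4-C6 and S7-N8, and no bond breaks. C6-N8 drops to a single bond. C4-N9 is drawn as a triple bond on the left and as a double bond on the right. Both formal charges are gone on the product side. C6 in the product bears four different groups, hydrogen, methyl, N8 and C4, and is drawn with a defined configuration. Each reaction energy is taken between the separate, relaxed molecules of the two sides; the comparison is of electronic energies in the gas phase; the two levels differ in how the energy is computed, not in the structures: the geometries are those of B3LYP-D3(BJ)/def2-SVP. For this step the calculation gives a reaction energy of -25.4 kcal/mol at B3LYP-D3(BJ)/def2-SVP and of -32.6 kcal/mol at ωB97M-V/def2-TZVP, a shift of -7.2 kcal/mol. In this class, with 71 steps counted, the shift has a median of -5.4 kcal/mol, eight of ten from -6.6 kcal/mol to -4.4 kcal/mol; this step, not one of those counted, lies under that span. Given a further step of the class, the estimate of the reaction energy at ωB97M-V/def2-TZVP is the value at B3LYP-D3(BJ)/def2-SVP less 5.4 kcal/mol, with a margin of 1.2 kcal/mol, that span's farthest reach from its median; what the margin covers is the shift's spread among the counted steps, not the error of either level. On this step: -25.4 kcal/mol less 5.4 kcal/mol gives -30.8 kcal/mol, where ωB97M-V/def2-TZVP gives -32.6 kcal/mol, a gap of 1.8 kcal/mol, outside the margin; if the 5.4 kcal/mol is left out, the gap comes to 7.2 kcal/mol.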